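Two reactions stand side by side, and the structures come before anything else. The nitro member is drawn as `CC[C:5]#[N+:3][O-:1].C/[CH:9]=[CH:6]/[N+](=O)[O-]>>CC[C:5]1=[N:3][O:1][C@H:9](C)[C@H:6]1[N+](=O)[O-]`, and the methylthio member as `CC[C:5]#[N+:3][O-:1].CS/[CH:6]=[CH:9]/C>>CC[C:5]1=[N:3][O:1][C@H:9](C)[C@H:6]1SC`. In both, the three-atom unit runs O1, N3, C5, with an ethyl group on C5, and the alkene carbons are C6 and C9, with a methyl group on C9. Two bonds form, C5-C6 and O1-C9, while N3-C5 drops from a triple to a double bond and C6-C9 drops to a single bond. The one group that differs stands on C6: the nitro group in one member, the methylthio group in the other. That carbon gains a bond, and the change therefore sits directly on a reacting atom. Two questions stay open. What does this one group do to the height of the barrier? And what does it do to each of the two new bonds at the transition state?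

Start with the barrier. What follows is electronic energy at ωB97M-V/def2-TZVP on geometries from B3LYP-D3(BJ)/def2-SVP in the gas phase, with each barrier counted from the separated molecules, wherever nothing else is named. In the calculation, from the nitro member to the methylthio member the barrier in electronic energy above the separated molecules at ωB97M-V/def2-TZVP//B3LYP-D3(BJ)/def2-SVP in the gas phase goes up by 5.7 kcal/mol, from 9.1 kcal/mol to 14.8 kcal/mol.

Now the transition state of each member. The changed group stands on C6. The bond to ask about next is C5-C6, which ends on that carbon. How long is it at each saddle point? C5-C6 at the transition state of the nitro member, 2.24 Å, is longer than that bond at the transition state of the methylthio member, 2.18 Å. Length is one gauge of a forming bond, and the change in bond order is another: bond orders are Wiberg bond orders in the IAO basis, at B3LYP-D3(BJ)/def2-SVP. How far has C5-C6 come by that gauge? The share of its change in bond order that C5-C6 has made at the transition state of the nitro member, 28%, and that at the transition state of the methylthio member, 31%, are about the same.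

The other new bond is O1-C9. It closes on C9, the neighbour of C6, which carries the methyl group in both members. What distance does it show at each saddle point? O1-C9 at the transition state of the methylthio member, 2.32 Å, is longer than that bond at the transition state of the nitro member, 2.15 Å. What share of its change in bond order has it made? The share of its change in bond order that O1-C9 has made at the transition state of the methylthio member, 25%, is smaller than that at the transition state of the nitro member, 31%.

Within the nitro member, how do the two new bonds stand against each other? O1-C9 and C5-C6 are about equally far along at the transition state of the nitro member. And where on the path do the saddle points of the pair lie? The transition state is early in both members.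

Where does the step end? Both products are drawn with a five-membered ring that holds C5, N3, O1, C9 and C6. In the calculation, the reaction energy in electronic energy between the separate, relaxed molecules of the two sides at ωB97M-V/def2-TZVP//B3LYP-D3(BJ)/def2-SVP in the gas phase for the nitro member, -47.7 kcal/mol, is higher than that for the methylthio member, -50.3 kcal/mol.

Which of these distances at the transition state goes with the barrier in this pair?

In this pair the lower barrier in electronic energy above the separated molecules at ωB97M-V/def2-TZVP//B3LYP-D3(BJ)/def2-SVP in the gas phase goes with the shorter O1-C9 distance at the transition state.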